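Read from the drawn structures, these two reactions differ in one group and in nothing else. The (methoxycarbonyl)methyl member, with its reacting atoms labelled, is `COC(=O)C[C:5](=[CH2:1])[CH2:7][S:9][C:4]#[N:2]>>COC(=O)C[C:5]([CH2:1][N:2]=[C:4]=[S:9])=[CH2:7]`. The phenoxy member starts from `c1ccc(O[C:5](=[CH2:1])[CH2:7][S:9][C:4]#[N:2])cc1` and carries the same labels. In both reactants the methylene carbon C7 bears S9, S9 bears the cyano carbon C4, and C4 ends in the nitrogen N2. C7 is bonded to the central carbon C5, and C5 is double-bonded to the methylene end C1. Along this chain N2-C1 forms and S9-C7 breaks. C5-C1 drops to a single bond and C7-C5 rises to a double bond, C4-N2 drops from a triple to a double bond, and C4-S9 gains double-bond character.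

The group that varies sits on C5. C5 gains no partner and loses none, and it stands next to C1 and C7, the two carbons where the bonds to N2 and S9 are made and broken. In one member C5 bears a methylene that leads on to an ester group, and in the other it bears the oxygen of the phenoxy group.

From these structures the forecaster reasoned that the three-carbon part would take on partial positive charge at the transition state. It expected the (methoxycarbonyl)methyl group to act much as an alkyl group on C5. The forecaster argued that the phenoxy oxygen would donate a lone pair into that three-carbon part. It reasoned that this help would reach the transition state more than the reactant. The forecaster expected the phenoxy member to have the lower barrier, and it guessed the size of the gap.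

The level is ωB97M-V/def2-TZVP//B3LYP-D3(BJ)/def2-SVP in the gas phase and the energies are given in electronic energy, unless something else is named; a barrier is counted from the reactant at its lowest located minimum. On the direction of the substituent's effect, the blind forecast that the phenoxy member would have the lower barrier does not hold: the barrier in electronic energy above the reactant at its lowest located minimum at ωB97M-V/def2-TZVP//B3LYP-D3(BJ)/def2-SVP in the gas phase for the phenoxy member, 30.4 kcal/mol, is higher than that for the (methoxycarbonyl)methyl member, 28.7 kcal/mol. The blind forecast of 2.0 kcal/mol for the gap by which the phenoxy member would lie below the other, both barriers taken in electronic energy above the reactant at its lowest located minimum at ωB97M-V/def2-TZVP//B3LYP-D3(BJ)/def2-SVP in the gas phase, came out 3.7 kcal/mol too large. In the calculation, the barrier in electronic energy above the reactant at its lowest located minimum at ωB97M-V/def2-TZVP//B3LYP-D3(BJ)/def2-SVP in the gas phase of the phenoxy member lies 1.7 kcal/mol above that of the (methoxycarbonyl)methyl member. For comparison, the barrier in electronic energy above the reactant at its lowest located minimum at B3LYP-D3(BJ)/def2-SVP in the gas phase for the phenoxy member, 21.4 kcal/mol, is higher than that for the (methoxycarbonyl)methyl member, 19.9 kcal/mol. At the product end of the step, the reaction energy in electronic energy between the reactant and the product, each at its lowest located minimum at ωB97M-V/def2-TZVP//B3LYP-D3(BJ)/def2-SVP in the gas phase for the (methoxycarbonyl)methyl member, -4.0 kcal/mol, and that for the phenoxy member, -4.1 kcal/mol, are about the same.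

The questions now move to the two transition states, with the varied group next to both C1 and C7. For what comes next, the bond orders are of Wiberg's kind, in the IAO basis and the charges are IAO charges, at B3LYP-D3(BJ)/def2-SVP. The bond to ask about is S9-C7, at the carbon beside the varied group, and then N2-C1. At the transition state of the (methoxycarbonyl)methyl member, S9-C7 is further along than N2-C1, and S9-C7 is further along than N2-C1 at the transition state of the phenoxy member. The transition state is central in both members. Across several quantities, the two members are about the same in the mean share of their change in bond order that the two forming and breaking bonds have made, the charge on N2, the charge on S9 and the synchronicity, all at the transition state.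

What remains to compare is the charge on the two methylene carbons. At C7, which bears S9 in the reactant, the charge on C7 at the transition state of the (methoxycarbonyl)methyl member, -0.22 e, is more positive than that at the transition state of the phenoxy member, -0.25 e. At C1, the carbon that N2 reaches in the product, the charge on C1 at the transition state of the phenoxy member, -0.19 e, is more negative than that at the transition state of the (methoxycarbonyl)methyl member, -0.15 e. Which of these charges goes with the barrier in this pair?

In this pair the lower barrier in electronic energy above the reactant at its lowest located minimum at ωB97M-V/def2-TZVP//B3LYP-D3(BJ)/def2-SVP in the gas phase goes with the less negative charge on C1 at the transition state.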